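`CC(=O)[N-:2][N+:3](C)=[CH2:4].C[CH:8]=[CH2:6]`

What would I think on seeing these two structures for the first time? The forecaster thought of a three-atom unit adding across a double bond to close a ring. I start from there and retell its reasoning before I look at anything calculated.

The forecaster reasoned that the acetyl group on N2 spreads the negative charge onto the carbonyl oxygen. It reasoned that this would make N2 a weaker nucleophile, so the barrier should go up. It thought the alkene had only a weakly donating methyl group, and it expected no electronic help from that side. The forecaster assumed that the methyl group next to a forming bond would add to the cost. It also expected a price for bringing the two molecules together out of their complex. On the geometry, the forecaster argued that the bond to the more nucleophilic and more exposed end should be the shorter of the two. It expected the nitrogen bond to the unsubstituted alkene carbon to be that one, and it expected the carbon-carbon bond to be the longer one. The forecaster judged that the saddle point would be neither early nor late, and it guessed central.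

Now I fix the names. Partner A is `[CH2:4]=[N+:3](C)[N-:2]C(C)=O`, which bears N2, N3 and C4, and partner B is `[CH2:6]=[CH:8]C`, which bears C6 and C8. The whole step, with labels, is `CC(=O)[N-:2][N+:3](C)=[CH2:4].C[CH:8]=[CH2:6]>>CC(=O)[N:2]1[N:3](C)[CH2:4][C@@H:8](C)[CH2:6]1`. I read the drawing. N2 carries the acetyl group and the formal negative charge. N3 carries a methyl group and the formal positive charge. C4 is a methylene end. On the alkene, C6 is the methylene end and C8 bears the methyl group. C4-C8 forms. N2-C6 forms. The product `CC(=O)N1C[C@H](C)CN1C` holds a five-membered ring. The path I follow is the endo one.

I take geometry before energy. What does the saddle point look like at the carbon-carbon contact? The optimised structure has a C4-C8 distance of 2.23 Å at the transition state. The forecast of 2.30 Å for C4-C8 was 0.07 Å too long, which counts as a hit. For scale, the finished bond shows a C4-C8 distance of 1.55 Å at the product end of the path.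

Next, the nitrogen contact. Here I find an N2-C6 distance of 2.28 Å at the transition state. On this distance, the forecast of 2.20 Å for N2-C6 was 0.08 Å too short, which counts as a hit. In the ring this contact ends as an N2-C6 distance of 1.47 Å at the product end of the path.

Lengths are one measure. Bond orders are another, and I need a convention for them: the bond orders are of Wiberg's kind, in the IAO basis and the charges are IAO charges, at B3LYP-D3(BJ)/def2-SVP. By that measure, the bond order of N2-C6 at the transition state, 0.28, is smaller than that of C4-C8, 0.35. N2-C6 is also slightly the longer of the two there, so the guess that it would be the shorter does not hold. The two bonds marked as weakening come next. The calculation leaves a bond order of 1.40 for C4-N3 at the transition state and a bond order of 1.57 for C8-C6. Does charge pass between the molecules? The saddle point carries a net charge of 0.00 e on partner A at the transition state. As for the course of the path, along the path the bonds change in one stage.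

How far along is all this? On average the two forming bonds stand at 32% of their change in bond order at the transition state. Where the saddle point sits on the path is now the question, and the blind forecast that the transition state would be central does not hold: the transition state is early.

Now the energies. One convention, stated once: unless something else is named, an energy here is a free energy (low modes after Grimme, 1 M) at ωB97M-V/def2-TZVP on geometries from B3LYP-D3(BJ)/def2-SVP in the gas phase, and a barrier is counted from the complex of the two partners. I want to know where the path ends before I ask about the climb. The ring closure comes with a reaction energy of -36.4 kcal/mol in free energy (low modes after Grimme, 1 M) between the minima at the two ends of the path at ωB97M-V/def2-TZVP//B3LYP-D3(BJ)/def2-SVP in the gas phase.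

Does a surrounding medium touch the climb? I check one case: going from the gas phase to the SMD (solvation model based on density) continuum model of acetonitrile at B3LYP-D3(BJ)/def2-SVP, in electronic energy, raises the barrier, counted from the separated molecules, by 1.2 kcal/mol.

Then the climb itself. I look at another functional for a sense of the spread. It yields a 12.9 kcal/mol barrier in free energy (low modes after Grimme, 1 M) above the complex of the two partners at PBE0-D3(BJ)/def2-TZVP//B3LYP-D3(BJ)/def2-SVP in the gas phase. The value I commit to is the one at the stated convention. The computed path has a 16.3 kcal/mol barrier in free energy (low modes after Grimme, 1 M) above the complex of the two partners at ωB97M-V/def2-TZVP//B3LYP-D3(BJ)/def2-SVP in the gas phase. The blind forecast of 25.0 kcal/mol for the barrier in free energy (low modes after Grimme, 1 M) above the complex of the two partners at ωB97M-V/def2-TZVP//B3LYP-D3(BJ)/def2-SVP in the gas phase was 8.7 kcal/mol too high.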